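`CCC(=O)[C@@H:2]([CH:3]=[CH2:6])[O:7][C:8](C)=[CH2:9]>>CCC(=O)/[CH:2]=[CH:3]\[CH2:6][CH2:9][C:8](C)=[O:7]`

`C[C:8]([O:7][C@@H:2](C(N)=O)[CH:3]=[CH2:6])=[CH2:9]>>C[C:8](=[O:7])[CH2:9][CH2:6]/[CH:3]=[CH:2]\C(N)=O`

One class holds both reactions shown: taken from left to right as drawn, either one is a Claisen-type [3,3]-sigmatropic rearrangement of an allyl vinyl or allyl aryl ether, sulfide or amine.

The single change between the two structures is the group on C2: a propanoyl group in the propanoyl member, a carbamoyl group in the carbamoyl member. On the left-hand side of each reaction stands an allyl vinyl ether in which O7 joins C2 to C8, with a C9-C8 double bond at one end of the chain and a C3-C6 double bond at the other, C3 being bonded to C2. On the right-hand side of each reaction stands an open-chain unsaturated ketone: a chain runs from C2 through C3, C6 and C9 to C8, and O7 is the carbonyl oxygen on C8. The right-hand side has the new bond C9-C6, and O7-C2 is gone. C8-O7 rises to a double bond and C2-C3 rises to a double bond; C9-C8 drops to a single bond and C3-C6 drops to a single bond. The changed group sits on C2 on both sides, directly on an atom whose bonds change: on the left-hand side C2 bears O7 as well, and on the right-hand side C2 is one end of the double bond to C3. The other atoms whose bonds change, C3, C6, C8, C9 and O7, lie further off from the group.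

Either member's reaction energy is a difference between the reactant and the product, each at its lowest located minimum: right-hand side less left-hand side; the structures of reactants and products were optimised once, at B3LYP-D3(BJ)/def2-SVP, and their harmonic frequencies come from that level too; a difference of 1.0 kcal/mol or less is too close to call; above that, the lower reaction energy is the more negative or less positive one; what is compared throughout is the reaction energy at B3LYP-D3(BJ)/def2-SVP in the gas phase; each free energy is that of ideal gases at 1 atm and 298.15 K. The propanoyl member has a reaction energy of -24.1 kcal/mol in electronic energy, the carbamoyl member one of -24.4 kcal/mol; the two differ by 0.3 kcal/mol: too close to call. In free energy the propanoyl member shows a reaction energy of -24.4 kcal/mol, the carbamoyl member one of -22.8 kcal/mol: the propanoyl member is lower in reaction energy by 1.6 kcal/mol. Subtracting the propanoyl member's reaction energy from the carbamoyl member's gives the energy of a formal exchange: the carbamoyl member's reaction forwards, the propanoyl member's backwards. The shifts from electronic energy to free energy are -0.3 kcal/mol (the propanoyl member) and +1.6 kcal/mol (the carbamoyl member); the difference between the two changes by 1.9 kcal/mol, from -0.3 kcal/mol to +1.6 kcal/mol. For 1,477 counted pairs from 1,515 reactions of the class, by size, reaction energies shift by 0.7 kcal/mol in the median and differences change by 0.6 kcal/mol; eight in ten differences change by no more than 1.2 kcal/mol; ranking is possible in electronic energy for 1,083 pairs: in free energy the ranking comes out the same in 939, opposite in none, too close to call in 144; the pairs counted for the class include this pair. If a pair is a new one of this class, carry the difference in electronic energy over unchanged; eight times out of ten the difference in free energy lies within 1.2 kcal/mol of that; of the 1,083 ranked pairs the ranking survives in 939; for a single reaction energy the median shift is 0.7 kcal/mol: above a difference's 0.6 kcal/mol, yet under twice that; the counts compare one setting with the other and give no verdict on the harmonic treatment. For this pair the rule is off by 1.9 kcal/mol, a miss outside the 1.2 kcal/mol that covers eight pairs in ten; and a ranking is possible in free energy (the propanoyl member lower) but not in electronic energy.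

How often such an estimate holds was counted on some computed cases of the class; for further cases it may hold less often.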